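Which bonds change in the step `O=CC[OH:1].O=[C:6](O)[CH3:3]>>O=CC[O:1][C:6](=O)O.[CH4:3]`, how high is its barrier, and what margin does a further step of its class call for?

The ring in which the bonds change, at the saddle point, holds four reacting atoms, O1, H1, C3 and C6, in that sequence round it. The steps of one class all share one pattern of changing bonds between the same elements; in this step a carbon-hydrogen bond forms, a carbon-oxygen bond forms, a carbon-carbon bond breaks and a hydrogen-oxygen bond breaks; the members are steps that start from two molecules, taken from a public data set and computed anew. For the class it counts which bonds change and which of them share an atom, nothing else in the molecules; no member has more than 10 non-hydrogen atoms.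

The first molecule, `O=CC[OH:1]`, is glycolaldehyde: a chain of two carbons with an aldehyde group at one end and, at the other, a methylene carbon bearing the hydroxyl oxygen O1, whose hydrogen is H1. The second, `[CH3:3][C:6](=O)O`, is acetic acid: C6 is its carboxyl carbon, bearing a carbonyl oxygen and a hydroxyl group, and C3 is its methyl carbon, bonded to C6 and bearing three hydrogens of its own. At the oxygen of the alcohol, O1-H1 breaks and O1-C6 forms. At the methyl carbon, C3-C6 breaks and H1-C3 forms. What is new in `O=CC[O:1][C:6](=O)O` is the bond O1-C6: C6 now bears three oxygens, and O1 now joins the methylene carbon to C6. What is new in `[CH4:3]`, methane, is the bond H1-C3, and C3 now bears four hydrogens.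

The two barriers told here count from the separated molecules; in this class two molecules meet at the saddle point; all at B3LYP-D3(BJ)/def2-SVP, geometries and harmonic frequencies too, as ideal gases at 298.15 K and 1 atm each. The Gibbs free energy of activation is the electronic barrier plus the changes in zero-point energy and thermal enthalpy, plus the entropy term, which is minus the temperature times the change in entropy. +8.5 kcal/mol: that is the correction of this step, whose barrier is 70.7 kcal/mol in electronic energy and 79.2 kcal/mol in free energy. +12.1 kcal/mol is the entropy term by itself: where two molecules moved and turned freely, one unit does so at the saddle point, and the rest has become vibration. 66 steps of the class are counted: their median correction is +7.8 kcal/mol, and four of five run from +6.5 kcal/mol to +9.8 kcal/mol; this step's correction lies inside that range. On a further step of the class add 7.8 kcal/mol to the electronic barrier and keep a margin of 2.0 kcal/mol: that held in at least four of five counted steps. This step's own sum, 78.5 kcal/mol, misses the computed 79.2 kcal/mol by 0.7 kcal/mol: inside the margin. On the same geometries the more reliable ωB97M-V/def2-TZVP gives this step an electronic barrier of 78.5 kcal/mol.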